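Faced with `C[Si](C)(C)[N:8]=[N+:6]=[N-:1].c1cc([C:3]#[CH:5])co1>>C[Si](C)(C)[n:8]1[n:6][n:1][cH:5][c:3]1-c1ccoc1`, the forecaster reasoned that the substituents should decide how evenly the new bonds form. The step drawn here, read from left to right, is a 1,3-dipolar cycloaddition of an azide to an alkyne. Partner A is `C[Si](C)(C)[N:8]=[N+:6]=[N-:1]`, which bears N1, N6 and N8, and partner B is `[CH:5]#[C:3]c1ccoc1`, which bears C3 and C5. The drawing fixes the connections. N8 carries the trimethylsilyl group, C3 carries the furan ring, and C5 carries a hydrogen. N8-C3 forms at one end of the azide chain and N1-C5 forms at the other, and a ring of three nitrogens and two carbons closes.

The forecaster mistook N1 for the nucleophilic terminus, which in an azide is the substituted nitrogen, and expected N1 to approach C5 more closely because that carbon should be the open and more electrophilic end of the alkyne. It argued that N8-C3 should stay the longer contact because the furan ring on C3 and the trimethylsilyl group on N8 should hinder each other in this approach. The forecaster judged that this difference should be clear in the two lengths. For the barrier, the forecaster reasoned that the silyl group should raise the orbitals of the azide and that the furan ring should lower the accepting orbital of the alkyne. It reasoned that this should help a little and that the meeting of the two substituents should offset the help. At the saddle point both forming bonds should still be stretched beyond their final lengths, and the alkyne should have bent only in part. The forecaster concluded that the transition state should be central.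

The calculation now takes over, beginning with the course of the path. The path has a single stage. The reacting atoms N1, N6, N8, C3 and C5 form a ring of five atoms at the transition state, and the two contacts across that ring are the next question. At the terminal carbon, the optimised structures give N1-C5 at 1.36 Å at the product end of the path and N1-C5 at 2.06 Å at the transition state. The forecast of 2.10 Å for N1-C5 turned out 0.04 Å too long, which counts as a hit. At the carbon bearing the furan ring, the calculation locates N8-C3 at 1.37 Å at the product end of the path and N8-C3 at 2.23 Å at the transition state. As for this second contact, the forecast of 2.32 Å for N8-C3 turned out 0.09 Å too long, which counts as a hit.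

For the energies, the level is ωB97M-V/def2-TZVP//B3LYP-D3(BJ)/def2-SVP in the gas phase, the energies are given in electronic energy and a barrier is counted from the complex of the two partners, unless something else is named. Over the whole step, the calculation arrives at a reaction energy of -60.6 kcal/mol between the minima at the two ends of the path, in electronic energy at ωB97M-V/def2-TZVP//B3LYP-D3(BJ)/def2-SVP in the gas phase. Each partner must change shape to reach the saddle point: the electronic distortion energy of partner B at B3LYP-D3(BJ)/def2-SVP in the gas phase, 9.5 kcal/mol, is smaller than that of partner A, 22.1 kcal/mol. Opposing that cost stands an electronic interaction energy of -15.7 kcal/mol between the two distorted partners at the transition state at B3LYP-D3(BJ)/def2-SVP in the gas phase. Two barrier heights describe the step. One is a 16.0 kcal/mol barrier above the separated molecules, in electronic energy at B3LYP-D3(BJ)/def2-SVP in the gas phase. The second is a 27.2 kcal/mol barrier above the complex of the two partners, in electronic energy at ωB97M-V/def2-TZVP//B3LYP-D3(BJ)/def2-SVP in the gas phase. The blind forecast of 24.0 kcal/mol for the barrier in electronic energy above the complex of the two partners at ωB97M-V/def2-TZVP//B3LYP-D3(BJ)/def2-SVP in the gas phase turned out 3.2 kcal/mol too low.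

What remains is the look of the saddle point, and for this question by bond order is meant the Wiberg bond order in the IAO basis, at B3LYP-D3(BJ)/def2-SVP. The two new bonds appear there with an N8-C3 bond order of 0.27 at the transition state and an N1-C5 bond order of 0.37. The azide chain and the alkyne unit retain an N8-N6 bond order of 1.51, an N6-N1 bond order of 2.06 and a C3-C5 bond order of 2.46. Measured along the path, N8-C3 has made 21% of its change in bond order, and N1-C5 has made 27% of its change in bond order. On average the two forming bonds stand at 24% of their change in bond order. The same structure has a synchronicity of 0.88 at the transition state. The blind forecast that the transition state would be central does not hold: this is an early transition state.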